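Question: how does `NCC(O)CC=O` pass into `NCC(=O)CCO` within one molecule, where does the transition state lie, and how high is the barrier?

Start from the structures as drawn, `NC[CH:7](C[CH:4]=[O:2])[OH:5]>>NC[C:7](C[CH2:4][OH:2])=[O:5]`. C7 is a carbinol carbon that carries the hydrogen H7 and the hydroxyl oxygen O5, and O5 carries H5. On one side of C7 sits a methylene group bearing the amino group. On the other side a methylene group links C7 to the aldehyde carbon C4, which is doubly bonded to O2. In the product the former H7 stands on C4 and the former H5 stands on O2. Two bonds break, C7-H7 and O5-H5, and two bonds form, C4-H7 and O2-H5. C7-O5 rises to a double bond, and C4-O2 drops to a single bond. The reacting atoms C7, H7, C4, O2, H5 and O5 form a ring of six atoms at the transition state.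

What would one expect from these structures alone? The forecaster reasoned that no metal and no base is there to polarize the partners, so that the step should be costly. It reasoned that H7 would have to leave a neutral carbon with no alkoxide charge pushing it off, and that C4 would be only weakly activated by H5. The forecaster pictured the amino group as too remote to help. On the sequence, the forecaster thought that H5 would migrate almost freely between the two oxygens, and that its arrival at O2 should make C4 readier to take up H7 and loosen C7-H7. The path was therefore expected to unfold in two stages through one saddle point, with the change at O2-H5 expected to run ahead of that at C4-H7. The forecaster judged the two sides of the reaction to be close in stability, so the saddle point should lie midway.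

Now follow the computed path from the reactant end. Two conventions come first: energies are given in electronic energy at B3LYP-D3(BJ)/def2-SVP in the gas phase, unless something else is named, and a barrier is counted from the minimum at the reactant end of the path. Also, bond orders are Wiberg bond orders in the IAO basis. On the way up, look at where H7 stands between C7 and C4 and where H5 stands between O5 and O2: at 26% of the stretch of the path in which the bonds change the electronic energy at B3LYP-D3(BJ)/def2-SVP in the gas phase is 33.0 kcal/mol above the minimum at the reactant end of the path, with C4-H7 at 1.78 Å (bond order 0.09), O2-H5 at 1.56 Å (0.15), C7-H7 at 1.16 Å (0.79), O5-H5 at 0.99 Å (0.72).

The next thing to look at is the top of the path. The calculation finds a 53.9 kcal/mol barrier in electronic energy above the minimum at the reactant end of the path at B3LYP-D3(BJ)/def2-SVP in the gas phase. A single-point energy on the same geometry yields a 56.2 kcal/mol barrier in electronic energy above the minimum at the reactant end of the path at ωB97M-V/def2-TZVP//B3LYP-D3(BJ)/def2-SVP in the gas phase. Concerning the height, the blind forecast of 38.0 kcal/mol for the barrier in electronic energy above the minimum at the reactant end of the path at B3LYP-D3(BJ)/def2-SVP in the gas phase lies 15.9 kcal/mol under the calculated value. As to where the saddle point lies, the blind forecast that the transition state would be central holds: judged by how far the bond changes have come, the transition state is central.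

How do the two bonds to H7 behave relative to each other? In the calculation, along the path C7-H7 and C4-H7 change together. The blind forecast that the path would run in two stages does not hold: along the path the bonds change in one stage. For the proton against the hydride, the forecast that O2-H5 would change before C4-H7 along the path has the numbers leaning in its favour: the bond orders on the way up put O2-H5 ahead, though the lead is not wide enough on every measure for a firm call.

Finally, look at where H7 and H5 stand near the product end of the path: at 97% of the stretch of the path in which the bonds change the electronic energy at B3LYP-D3(BJ)/def2-SVP in the gas phase is 12.2 kcal/mol above the minimum at the reactant end of the path, with C4-H7 at 1.11 Å (bond order 0.92), O2-H5 at 0.99 Å (0.75), C7-H7 at 2.20 Å (0.01), O5-H5 at 1.62 Å (0.12).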